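Let us start with what stands on the board. The reactant is `CC(=O)[C@@H](N)C(=O)O`, with labels `C[C:4](=O)[C@@H:7](N)[C:1](=O)[OH:8]`. C7 is the central carbon: it bears the amino group, one hydrogen, the acetyl carbon C4 and the acid carbon C1. C4 carries a methyl group and a carbonyl oxygen. C1 carries its own carbonyl oxygen and the hydroxyl oxygen O8. The products are `NC=C=O` and `CC(=O)O`.

Now the bonds. C4-O8 forms. C7-C4 breaks. C1-O8 breaks. Going round from O8 to C1 to C7 to C4 and back to O8 we count four atoms, so the reacting atoms make a four-membered ring at the transition state. The hydroxyl group leaves with the acetyl carbon, and what remains holds C7, C1, the amino group and one carbonyl oxygen.

Before we look at any number, we recall what a forecaster made of these structures alone. The forecaster reasoned that a ring of four reacting atoms would be costly to reach, and it guessed a barrier on that ground. The forecaster thought that the attack of O8 on the carbonyl carbon C4 should come ahead of the loss of C7-C4. It reasoned that C7-C4 would let go only once the new bond was largely in place. The forecaster held that the heavy bond breaking would come behind the addition and that the products would be high in energy, so it expected a late transition state. It also expected a path in two recognizable stages through a single saddle, addition and then fragmentation.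

Two conventions go up in the corner of the board. On energies, unless something else is named, an energy here is an electronic energy at B3LYP-D3(BJ)/def2-SVP in the gas phase, and a barrier is counted from the minimum at the reactant end of the path. On bonds, the bond orders are of Wiberg's kind, in the IAO basis.

Now we walk along the path from the reactant end. At our opening stop we look at where O8 stands relative to C4 and at the state of the two old bonds. According to the calculation, at 24% of the stretch of the path in which the bonds change the electronic energy at B3LYP-D3(BJ)/def2-SVP in the gas phase is 37.9 kcal/mol above the minimum at the reactant end of the path, with C4-O8 at 2.18 Å (bond order 0.08), C7-C4 at 1.81 Å (0.74), C1-O8 at 1.39 Å (0.96).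

Where does the top lie? In the calculation, the transition state comes at 61% of the stretch of the path in which the bonds change. For the climb itself the calculation gives a barrier of 68.0 kcal/mol in electronic energy above the minimum at the reactant end of the path at B3LYP-D3(BJ)/def2-SVP in the gas phase. On the same geometries the second level gives a barrier of 71.1 kcal/mol in electronic energy above the minimum at the reactant end of the path at ωB97M-V/def2-TZVP//B3LYP-D3(BJ)/def2-SVP in the gas phase. On the height, the blind forecast of 58.0 kcal/mol for the barrier in electronic energy above the minimum at the reactant end of the path at B3LYP-D3(BJ)/def2-SVP in the gas phase came out 10.0 kcal/mol too low. On the place of the saddle, the blind forecast that the transition state would be late does not hold: judged by how far the bond changes have come, the transition state is central.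

Next we step beyond the top and look at the same three distances again, asking what holds O8 now. According to the calculation, at 74% of the stretch of the path in which the bonds change the electronic energy at B3LYP-D3(BJ)/def2-SVP in the gas phase is 62.9 kcal/mol above the minimum at the reactant end of the path, with C4-O8 at 1.49 Å (bond order 0.80), C7-C4 at 2.29 Å (0.16), C1-O8 at 1.84 Å (0.34).

How do the three changes sit relative to one another along the stretch? In the calculation, C7-C4 is half changed at 48% of the stretch of the path in which the bonds change, while C4-O8 is half changed at 59% of that stretch. For the old bond of O8, C1-O8 is half changed at 59% of that stretch. On the sequence, the blind forecast that C4-O8 would change before C7-C4 along the path has the numbers leaning against it: they put C7-C4 ahead, though not by enough on every measure for a firm call. On the shape of the path, the forecast that the path would run in two stages does not hold: the path runs in one stage.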